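In `C[C@:5]1([N+](=O)[O-])[CH:4]=[CH:6][CH2:9]1>>C/[C:5]([N+](=O)[O-])=[CH:4]\[CH:6]=[CH2:9]`, one bond has to break, C5-C9, and no bond forms between atoms that were unbonded; C5-C4 and C6-C9 each rise to a double bond, and C4-C6 drops to a single bond. The step drawn here, read from left to right, is an electrocyclic ring opening of a cyclobutene. The reactant, `C[C@]1([N+](=O)[O-])C=CC1`, is a neutral four-membered carbon ring with one double bond inside the ring. In its labelled form, `C[C@:5]1([N+](=O)[O-])[CH:4]=[CH:6][CH2:9]1`, the ring runs from C5 to C4, on to C6 and C9, and back to C5. C4 and C6 share the ring's double bond, and each carries one hydrogen. C9 is a methylene carbon bonded to C6 and C5. C5 is a stereocentre with no hydrogen: beyond its two ring bonds it bears a methyl group and a nitro group. The nitro group is drawn with a formal positive charge on nitrogen and a formal negative charge on one oxygen. C5-C9 is the ring bond opposite C4-C6, and it joins the substituted carbon to the methylene carbon. The product, `[CH2:9]=[CH:6]/[CH:4]=[C:5](\C)[N+](=O)[O-]`, has no ring: C5, C4, C6 and C9 make up an open conjugated diene. C5 now holds the methyl group and the nitro group on a double-bond carbon and is no longer a stereocentre, and C9 is a terminal methylene carbon. Across C5-C4, the drawn geometry places the methyl group cis to C6 and the nitro group trans to it. Barriers from the reactant at its lowest located minimum, in electronic energy, in the gas phase, on geometries optimised at B3LYP-D3(BJ)/def2-SVP. -1.6 kcal/mol: by so much this step's barrier moves from B3LYP-D3(BJ)/def2-SVP, 35.2 kcal/mol, to B3LYP-D3(BJ)/def2-TZVP, 33.6 kcal/mol. Its class, 208 steps computed alike, has a median of -2.1 kcal/mol for that change, with eight of ten from -2.4 kcal/mol to -1.6 kcal/mol: this step lies at the upper edge of that span. Add the class's median to a barrier at B3LYP-D3(BJ)/def2-SVP: in eight of ten or more of these steps the sum lay within 0.5 kcal/mol of the barrier at B3LYP-D3(BJ)/def2-TZVP; on a next step of the class allow for as much. For this step the sum is 33.1 kcal/mol and the barrier at B3LYP-D3(BJ)/def2-TZVP 33.6 kcal/mol: 0.5 kcal/mol apart, within the allowance.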